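`O=c1o[cH:6][c:9](C(F)(F)F)[cH:4][cH:7]1.CC(C)(C)[C:2]#[CH:1]>>CC(C)(C)[C:2]1=[CH:1][C@H:7]2C(=O)O[C@@H:6]1[C:9](C(F)(F)F)=[CH:4]2`

`O=c1o[cH:6][c:9](C(F)(F)F)[cH:4][cH:7]1.c1coc([C:2]#[CH:1])n1>>O=C1O[C@@H:6]2[C:9](C(F)(F)F)=[CH:4][C@H:7]1[CH:1]=[C:2]2c1ncco1`

The two reactions shown share their class: either one, taken from left to right as drawn, is a Diels-Alder reaction of a 2-pyrone with an alkyne.

The tert-butyl member carries a tert-butyl group on C2 of the alkyne where the oxazol-2-yl member carries an oxazol-2-yl group, and this is the single change between the two drawings. The tert-butyl group is attached through its quaternary carbon, the oxazol-2-yl group through the ring carbon between its oxygen and nitrogen. On the left-hand side of each reaction stand two molecules: the pyrone and a terminal alkyne, whose C1 bears hydrogen and whose C2 bears the varied group. On the right-hand side stands one molecule, a bicyclic lactone, in which a six-membered carbon ring is bridged by the ester group of the former pyrone. For both members, the right-hand side has two bonds that the left-hand side lacks: C7-C1 and C6-C2. None of the drawn connections is broken. C1-C2, a triple bond on the left-hand side, is a double bond on the right-hand side. C7-C4 drops to a single bond, C9-C6 drops to a single bond, and C4-C9 rises to a double bond. The varied group stands directly on C2 on both sides: on the left-hand side on an alkyne carbon, on the right-hand side on a ring carbon bonded to C6 and double-bonded to C1. It therefore sits on an atom whose bonds change, one atom away from C6 and from C1 on the right-hand side.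

Both reaction energies are defined alike: the difference between the separate, relaxed molecules of the two sides, with the left-hand side subtracted; the same structures, those optimised at B3LYP-D3(BJ)/def2-SVP, are used at both levels; what is compared throughout is the electronic reaction energy in the gas phase; reaction energies are ranked with their signs, the more negative being the lower, and not ranked at 1.0 kcal/mol or less apart.

At B3LYP-D3(BJ)/def2-SVP the tert-butyl member shows a reaction energy of -40.3 kcal/mol, the oxazol-2-yl member one of -44.7 kcal/mol, so that the oxazol-2-yl member lies 4.4 kcal/mol lower.

At B3LYP-D3(BJ)/def2-TZVP the reaction energy of the tert-butyl member is -32.4 kcal/mol and that of the oxazol-2-yl member -37.6 kcal/mol: the oxazol-2-yl member is lower in reaction energy by 5.2 kcal/mol.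

The difference, the oxazol-2-yl member's reaction energy less the tert-butyl member's, is what a formal exchange would cost or give: the oxazol-2-yl member's reaction forwards together with the tert-butyl member's backwards.

Putting B3LYP-D3(BJ)/def2-TZVP in place of B3LYP-D3(BJ)/def2-SVP shifts the tert-butyl member's reaction energy by +7.9 kcal/mol and the oxazol-2-yl member's by +7.1 kcal/mol; with its sign, the difference is -4.4 kcal/mol before and -5.2 kcal/mol after the change, 0.8 kcal/mol apart.

For this class the count runs over 533 pairs, which draw on 315 reactions: a pair's difference changes by a median of 0.5 kcal/mol, against 7.0 kcal/mol for a reaction energy alone, both as sizes; in eight pairs out of ten the change is 1.0 kcal/mol or less; 414 pairs can be ranked at B3LYP-D3(BJ)/def2-SVP, and at B3LYP-D3(BJ)/def2-TZVP the ranking is unchanged in 377, reversed in none and lost, as too close, in 37; this pair was itself counted.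

If the pair is a new one of this class, take the difference at B3LYP-D3(BJ)/def2-TZVP to be its value at B3LYP-D3(BJ)/def2-SVP: within 1.0 kcal/mol of that value eight times out of ten; the ranking is kept in 377 of 414 ranked pairs; for a single reaction energy the median shift is 7.0 kcal/mol, two times the difference's 0.5 kcal/mol or more; agreement between the two settings is counted; the accuracy of either level is a separate matter.

This pair's own difference changes by 0.8 kcal/mol between the two settings, within the rule's 1.0 kcal/mol; and the oxazol-2-yl member keeps the lower reaction energy from B3LYP-D3(BJ)/def2-SVP to B3LYP-D3(BJ)/def2-TZVP.

How often such an estimate holds was counted on some computed cases of the class; for further cases it may hold less often.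

B3LYP-D3(BJ)/def2-TZVP puts the reaction energies too high: on the same geometries ωB97M-V/def2-TZVP gives -41.4 kcal/mol for the tert-butyl member and -46.2 kcal/mol for the oxazol-2-yl member.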